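What happens to the four-membered ring in this step, and how much room do I leave around the barrier of a step of the same kind?

Take the reaction as drawn, `C[C:6]1(O)[NH:9][C:8](=O)[CH2:5]1>>[H]/[N:9]=[C:6](\C)O.O=[C:8]=[CH2:5]`, and name the bonds that have to be made and broken: C6-C5 breaks, N9-C8 breaks, C5-C8 rises to a double bond and C6-N9 rises to a double bond. Steps of two public data sets, computed anew, with the same pattern of forming, breaking and order-changing bonds between the same elements make up its class.

No bond forms between atoms that stood apart in the reactant: the two bonds that gain order already join their atoms. The reactant, `C[C:6]1(O)[CH2:5][C:8](=O)[NH:9]1`, is one molecule with a four-membered ring of three carbons and one nitrogen, joined in the order C5, C6, N9, C8 and back to C5. C8 carries a carbonyl oxygen and is bonded to N9, so the ring holds an amide link and the molecule is a four-membered lactam. N9 carries one hydrogen. C5 is a methylene group with two hydrogens. C6 has no hydrogen and bears a methyl group and a hydroxyl group beside its two ring bonds.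

The two bonds that break lie on opposite sides of the ring: C6-C5 and N9-C8 share no atom. No hydrogen shifts between atoms in this step. At the saddle point the reacting atoms form a ring of four atoms.

Two molecules come out of the one. One is ketene, `[CH2:5]=[C:8]=O`, in which C8 has its oxygen and a double bond to C5. The other is `[H]/[N:9]=[C:6](\C)O`, in which N9 is an imine nitrogen with a double bond to C6.

Counted from the minimum at the reactant end of the path: electronic energies, gas phase, geometries from B3LYP-D3(BJ)/def2-SVP throughout. At B3LYP/def2-SVP this step's barrier is 49.7 kcal/mol, at B3LYP-D3(BJ)/def2-SVP 49.1 kcal/mol: a move by -0.6 kcal/mol. Among the 85 steps of its class computed alike the median move is -0.5 kcal/mol; between -0.8 kcal/mol and +0.1 kcal/mol lie eight of ten: this step lies inside that span. Between B3LYP/def2-SVP and B3LYP-D3(BJ)/def2-SVP the class's median move is small, -0.5 kcal/mol: on a next step of this class computed alike it is the allowance that counts: 0.6 kcal/mol around the barrier at B3LYP/def2-SVP with the median added, as in eight of ten or more of these steps. For this step too the sum came within the allowance: 49.2 kcal/mol, 0.1 kcal/mol from its barrier at B3LYP-D3(BJ)/def2-SVP; taken as it is, the barrier at B3LYP/def2-SVP misses that at B3LYP-D3(BJ)/def2-SVP by 0.6 kcal/mol; this step is one of the 85 steps counted.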